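`CC[C:1]#[N+:9][CH2-:4].c1csc([C:3]#[CH:2])c1`

Let us start with the groups on the reacting atoms. One partner is a chain of three atoms, C1, N9 and C4. C1 carries an ethyl group and is triply bonded to N9, which bears the formal positive charge, and C4 is a methylene end with the formal negative charge. The other partner is a terminal alkyne: C2 carries the hydrogen, and C3 carries a thienyl group, joined to that ring at the carbon next to sulfur. We write the reaction as drawn: `CC[C:1]#[N+:9][CH2-:4].c1csc([C:3]#[CH:2])c1>>CC[C:1]1=[N:9][CH2:4][C:3](c2cccs2)=[CH:2]1`. Two bonds form, C1-C2 and C4-C3. The product is a five-membered ring, with the ethyl group and the thienyl group still in place on it.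

As drawn, from left to right, this step is a 1,3-dipolar cycloaddition of a nitrile ylide to an alkyne.

We optimise the saddle point and the minima on both sides at B3LYP-D3(BJ)/def2-SVP, and each further level is a single point on those structures. Two questions now stand on the board. How high is the barrier, and how far does the number differ from level to level?

Energies are given in electronic energy at B3LYP-D3(BJ)/def2-SVP in the gas phase and a barrier is counted from the separated molecules, unless something else is named. We take the geometry's own level to start, and the calculation gives a barrier that comes to 4.4 kcal/mol in electronic energy above the separated molecules at B3LYP-D3(BJ)/def2-SVP in the gas phase. For the step as a whole we write down a reaction energy of -95.2 kcal/mol in electronic energy between the separate, relaxed molecules of the two sides at B3LYP-D3(BJ)/def2-SVP in the gas phase.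

Now we keep the functional and change the basis set, on the same structures. On the same geometries we now have a barrier that comes to 3.2 kcal/mol in electronic energy above the separated molecules at B3LYP-D3(BJ)/6-31G(d)//B3LYP-D3(BJ)/def2-SVP in the gas phase. Across the whole step we have a reaction energy of -98.5 kcal/mol in electronic energy between the separate, relaxed molecules of the two sides at B3LYP-D3(BJ)/6-31G(d)//B3LYP-D3(BJ)/def2-SVP in the gas phase. Set against B3LYP-D3(BJ)/def2-SVP, B3LYP-D3(BJ)/6-31G(d)//B3LYP-D3(BJ)/def2-SVP lowers the barrier, counted from the separated molecules, by 1.2 kcal/mol; both barriers are in electronic energy in the gas phase.

Then we change functional and basis set at once. What does that level make of this same saddle point? On those geometries we arrive at a barrier that comes to 8.2 kcal/mol in electronic energy above the separated molecules at M06-2X/def2-TZVP//B3LYP-D3(BJ)/def2-SVP in the gas phase. Between the two sides of the reaction we find a reaction energy of -93.5 kcal/mol in electronic energy between the separate, relaxed molecules of the two sides at M06-2X/def2-TZVP//B3LYP-D3(BJ)/def2-SVP in the gas phase. Set against B3LYP-D3(BJ)/def2-SVP, M06-2X/def2-TZVP//B3LYP-D3(BJ)/def2-SVP raises the barrier, counted from the separated molecules, by 3.8 kcal/mol; both barriers are in electronic energy in the gas phase.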